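Look at the reaction as drawn, `[CH2:1]=[N+:2]=[N-:9].C[C:7](C)=[N:3]C1CC1>>C[C:7]1(C)[CH2:1][N:2]=[N:9][N:3]1C1CC1`, and start with what sits on the reacting atoms. As drawn, from left to right, this step is a 1,3-dipolar cycloaddition of a diazo compound to an imine. What do you have on the left? One partner is diazomethane, `[CH2:1]=[N+:2]=[N-:9]`: its carbon C1 carries two hydrogens and is double-bonded to N2, which bears the positive formal charge, while the terminal N9 bears the negative one. The other partner is an imine, `C[C:7](C)=[N:3]C1CC1`. Its carbon C7 carries two methyl groups, and its nitrogen N3 carries a cyclopropyl group. Which bonds change? Two bonds form: C1-C7 joins the methylene carbon to the imine carbon, and N9-N3 joins the terminal nitrogen to the imine nitrogen. C1-N2 drops to a single bond, and C7-N3 drops to a single bond. What is new in the product, `C[C:7]1(C)[CH2:1][N:2]=[N:9][N:3]1C1CC1`? It is a neutral five-membered ring in which C7 bears its two methyl groups, C1 is a ring methylene, and N3 bears the cyclopropyl group. The geometries come from B3LYP-D3(BJ)/def2-SVP; the barriers, electronic energies in the gas phase, count from the separated molecules. This step's barrier is 19.7 kcal/mol at B3LYP-D3(BJ)/def2-SVP and 22.6 kcal/mol at ωB97M-V/def2-TZVP: it moves by +2.9 kcal/mol. Among the 68 steps of its class computed alike the median move is +3.1 kcal/mol; between +2.0 kcal/mol and +4.2 kcal/mol lie eight of ten: this step lies inside that span. For a next step of this class computed alike, add the class's median to its barrier at B3LYP-D3(BJ)/def2-SVP and allow 1.1 kcal/mol either way for the barrier at ωB97M-V/def2-TZVP: eight of ten or more of the counted steps lay inside. Before anything is added, this step's two barriers stand 2.9 kcal/mol apart; with the median added the sum reads 22.8 kcal/mol and misses by 0.2 kcal/mol: within the allowance. This step is not among the 68 steps counted.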